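`C[C:7](=[CH2:3])[C:8](N)(O)[NH:1]C`

C8 carries an amino group, a hydroxyl group and the methylamino nitrogen N1, and it is joined to the alkene carbon C7. C7 bears a methyl group and is double-bonded to the methylene end C3. N1 holds a methyl group and one hydrogen. The reaction as drawn is `C[C:7](=[CH2:3])[C:8](N)(O)[NH:1]C>>C[C:7]1([NH:1]C)[CH2:3][C:8]1(N)O`.

In this step C8-N1 breaks, C8-C3 forms, N1-C7 forms, and C7-C3 drops to a single bond. On the right C3, C7 and C8 make up a three-membered ring. C7 keeps its methyl group and now bears N1, while C8 keeps the amino and hydroxyl groups.

The forecaster reasoned that the amino and hydroxyl groups on C8 would share the positive character developing as C8-N1 stretches. It reasoned, mistakenly, that a neutral secondary amine would be a good leaving fragment; unprotonated, N1 would leave as a methylamide anion, a poor leaving group. The forecaster concluded that cleavage of C8-N1 would be the leading motion. The forecaster thought that C3 would close onto C8 only once C8 had turned electron-poor. It expected that closure to push positive character onto C7 for N1 to capture. The two new bonds were thought to lag and to form near the product end, with the transition state late. The forecaster pictured a path in two stages, with an ion-pair-like flat region behind the transition state. It judged the barrier from the compression into a three-membered ring and from the passage through a charge-separated arrangement.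

Now to the path itself. Barriers are counted from the minimum at the reactant end of the path; unless something else is named they are given in electronic energy, in the gas phase, at B3LYP-D3(BJ)/def2-SVP. Bond orders are Wiberg bond orders in the IAO basis. The atoms to watch on the climb are C8 and N1. 25% into the stretch of the path in which the bonds change, the electronic energy at B3LYP-D3(BJ)/def2-SVP in the gas phase stands at 54.6 kcal/mol above the minimum at the reactant end of the path; C8-C3 is 2.44 Å long (bond order 0.01), N1-C7 is 2.22 Å long (0.06), C8-N1 is 2.11 Å long (0.55).

Where does the transition state lie? The transition state comes at 50% of the stretch of the path in which the bonds change. The blind forecast that the transition state would be late does not hold: the three forming and breaking bonds have made 50% of their change in bond order at the transition state, on average: by that measure (under 40% early, over 60% late) it is central; where it lies on the way, in per cent of the stretch, is another measure.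

How high is the climb to the transition state? The calculation gives an 82.7 kcal/mol barrier in electronic energy above the minimum at the reactant end of the path at ωB97M-V/def2-TZVP//B3LYP-D3(BJ)/def2-SVP in the gas phase, beside a 78.0 kcal/mol barrier in electronic energy above the minimum at the reactant end of the path at B3LYP-D3(BJ)/def2-SVP in the gas phase. The blind forecast of 40.0 kcal/mol for the barrier in electronic energy above the minimum at the reactant end of the path at B3LYP-D3(BJ)/def2-SVP in the gas phase came out 38.0 kcal/mol too low.

Do the bonds change together or one after the other? The blind forecast that C8-N1 would change before N1-C7 along the path holds: along the path N1-C7 lags behind C8-N1. In numbers, C8-N1 reaches half of its change at 27% of the stretch of the path in which the bonds change, N1-C7 reaches half of its change at 51% of that stretch, and C8-C3 reaches half of its change at 68% of that stretch. The forecaster's picture of C3 closing onto C8 before N1 captures C7 therefore does not hold. On the shape of the path, the blind forecast that the path would run in two stages does not hold: the path runs in one stage.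

What stands between C3 and C8 at the close of the stretch? 100% into the stretch of the path in which the bonds change, the electronic energy at B3LYP-D3(BJ)/def2-SVP in the gas phase stands at 40.9 kcal/mol above the minimum at the reactant end of the path; C8-C3 is 1.75 Å long (bond order 0.82), N1-C7 is 1.44 Å long (1.00), C8-N1 is 2.55 Å long (0.04).

At 100% of that stretch the path is not yet at its end: the energy there lies 27.4 kcal/mol above the minimum at the product end of the path. The step as a whole has a reaction energy of 13.5 kcal/mol in electronic energy between the minima at the two ends of the path at B3LYP-D3(BJ)/def2-SVP in the gas phase.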